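The step as drawn is `C[C:9](C#N)=[CH2:7].FC(F)(F)[C:6](=[O:1])[O:10][OH:5]>>C[C@@:9]1(C#N)[CH2:7][O:5]1.FC(F)(F)[C:6]([OH:1])=[O:10]`. As drawn, from left to right, this step is an epoxidation of an alkene by a peracid (the Prilezhaev reaction). On the left, the alkene `[CH2:7]=[C:9](C)C#N` has its carbon-carbon double bond between C7 and C9: C7 is a methylene end, and C9 carries a methyl group and a cyano group. The peracid `[O:1]=[C:6]([O:10][OH:5])C(F)(F)F` has a trifluoromethyl group on its carbonyl carbon C6, which holds a double bond to O1 and a single bond to O10. O10 is joined to O5, and O5 bears H5. On the right stand two molecules, the epoxide `C[C@@:9]1(C#N)[CH2:7][O:5]1` and the carboxylic acid `[O:10]=[C:6]([OH:1])C(F)(F)F`. The epoxide is a three-membered ring of two carbons and one oxygen. O5 is the ring oxygen of that epoxide, bound to C7 and to C9 through the new bonds C7-O5 and C9-O5. The third new bond is H5-O1, which makes O1 the hydroxyl oxygen of the acid. O5-H5 and O5-O10 are gone from the product side. C7-C9 drops to a single bond. C6-O1 also drops to a single bond, and O10-C6 rises to a double bond, with O10 as the carbonyl oxygen of the acid. Energies, geometries and harmonic frequencies alike come from B3LYP-D3(BJ)/def2-SVP, gas phase; both reaction energies are taken between the separate, relaxed molecules of the two sides, the reactant side's energy being taken off the product side's; throughout this class two molecules become two others; each species counts as an ideal gas at 1 atm, 298.15 K. The correction of this step is +2.0 kcal/mol: its reaction energy is -47.2 kcal/mol in electronic energy and -45.2 kcal/mol in free energy. By itself the entropy term is +1.2 kcal/mol: no molecule is gained or lost, so little free motion is traded for vibration or back; beside the entropy term stands +0.8 kcal/mol of zero-point energy and thermal enthalpy. Whatever the class, over 2,071 computed steps in which two molecules become two others, the largest with 23 non-hydrogen atoms, the correction has a median of +1.9 kcal/mol, and four in five lie between +0.1 kcal/mol and +3.7 kcal/mol; for a step whose class is not counted, that gives: electronic reaction energy plus 1.9 kcal/mol, margin 1.8 kcal/mol. A step run backwards has the opposite correction, though, so that estimate holds only for steps like those counted. +1.9 kcal/mol is the median correction of 503 counted steps of this one class; four in five of them lie from +1.4 kcal/mol to +2.4 kcal/mol; the step told here stands inside that range. The reaction energy in free energy of a further step of this class is estimated by its electronic reaction energy plus 1.9 kcal/mol, the margin being 0.5 kcal/mol, as far as that range reaches from the median; the two margins come from how far the corrections scatter; the error of the level itself is in neither. Worked on this step, the rule by the count of molecules gives -45.3 kcal/mol; computed: -45.2 kcal/mol; 0.1 kcal/mol apart, inside the count's margin of 1.8 kcal/mol. By the class's rule the estimate is -47.2 kcal/mol plus 1.9 kcal/mol, or -45.3 kcal/mol: a gap of 0.1 kcal/mol to the computed -45.2 kcal/mol, inside that rule's margin of 0.5 kcal/mol; of the two rules neither lands nearer.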